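`C[c:5]1[n:6][n:11][cH:10][n:3][n:7]1.CO/[CH:9]=[CH:8]/C=O`

Which bonds have to be made and broken here, between labelled atoms such as C5 and C9? Read them off the step as drawn: `C[c:5]1[n:6][n:11][cH:10][n:3][n:7]1.CO/[CH:9]=[CH:8]/C=O>>CO[C@H:9]1[C@@:5]2(C)[N:6]=[N:11][C@H:10]([N:3]=[N:7]2)[C@@H:8]1C=O`. The step drawn here, read from left to right, is a Diels-Alder reaction of an azine with an alkene or allene.

On the left you have two separate molecules. The azine is a six-membered ring of four nitrogen atoms and two carbon atoms. The alkene is a short open chain with one carbon-carbon double bond. On the right stands a single molecule, a bicyclic cage.

What is new on the product side? Two bonds form: C5-C9 joins one ring carbon to one alkene carbon, and C10-C8 joins the other ring carbon to the other alkene carbon. And which bonds are gone? No pair of bonded atoms comes apart in the drawing; what you see elsewhere is a change of bond type. C9-C8 drops to a single bond. In the former ring, C5-N6, C5-N7, N3-C10 and N11-C10 each drop to a single bond, while N6-N11 and N7-N3 each rise to a double bond.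

What sits at the reacting atoms? C5 carries the methyl group and C10 a hydrogen. C9 carries a methoxy group and a hydrogen, and C8 carries an aldehyde group and a hydrogen.

Throughout this class two molecules become one; a reaction energy here is the product side's energy less the reactant side's, taken between the separate, relaxed molecules of the two sides; the geometries, the harmonic frequencies and the energies all come from one level, B3LYP-D3(BJ)/def2-SVP in the gas phase. For this step the calculation gives a reaction energy of -8.8 kcal/mol in electronic energy and of -5.7 kcal/mol with zero-point energy: its correction is +3.1 kcal/mol. Zero-point energy is what vibrations hold even at absolute zero; where two molecules join, part of their translation and rotation turns into new vibrations, which add to the product side's zero-point energy. Over 22,029 computed steps of every class in which two molecules become one (up to 28 non-hydrogen atoms), the median of the corrections is +4.5 kcal/mol and four in five fall between +3.4 kcal/mol and +5.6 kcal/mol; where no class is known, add 4.5 kcal/mol to the electronic reaction energy and keep a margin of 1.1 kcal/mol. That margin comes from the classes counted, most of them cycloadditions, and holds less often outside them. Among 586 counted steps of this class the median correction is +4.1 kcal/mol; +3.6 kcal/mol to +4.6 kcal/mol holds four in five; the step told here stands under that range. The finer rule puts the reaction energy with zero-point energy of a further step of the class at its electronic reaction energy plus 4.1 kcal/mol, margin 0.5 kcal/mol, as far as that range reaches from the median; such a margin covers the correction alone and says nothing of how accurate either reaction energy is. Worked on this step, the rule by the count of molecules gives -4.3 kcal/mol; computed: -5.7 kcal/mol; 1.4 kcal/mol apart, outside the count's margin of 1.1 kcal/mol. The class's rule yields -8.8 kcal/mol plus 4.1 kcal/mol, that is -4.7 kcal/mol, and leaves 1.0 kcal/mol to the computed -5.7 kcal/mol: outside the class's margin of 0.5 kcal/mol; the nearer estimate is the class's.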